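What stands on the reacting atoms as drawn? In `[N-:7]=[N+:5]=[O:1].CC(=O)[C:3]1=[CH:8]CCCC1>>CC(=O)[C@:3]12CCCC[C@H:8]1[N:7]=[N:5][O:1]2` an acetyl group sits on C3, C8 carries one hydrogen, and both atoms belong to a six-membered ring. The other molecule is a chain of three atoms, with O1 and N7 at its ends and N5 between them.

The step drawn here, read from left to right, is a 1,3-dipolar cycloaddition of nitrous oxide to an alkene.

Two bonds form, O1-C3 and N7-C8, and C3-C8 drops to a single bond. At the transition state the reacting atoms form a ring of five atoms.

What could be judged from these structures alone? The forecaster reasoned that nitrous oxide was a poor dipole, stable and weakly polarizable. Its frontier orbitals should lie apart from those of an ordinary alkene, and that should cost energy on the way to the saddle point. The forecaster argued that a bond to the fully substituted C3 would add to that cost. The forecaster reasoned that two strong new bonds would replace the alkene pi bond and a weak nitrogen-oxygen pi component. It thought that the dipole would give up stabilisation and that the acetyl group would lose its conjugation with the alkene. The forecaster concluded that the step would release energy on balance.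

How high is the climb, and on what scale? What follows is electronic energy at ωB97M-V/def2-TZVP on geometries from B3LYP-D3(BJ)/def2-SVP in the gas phase wherever nothing else is named, with each barrier counted from the separated molecules. The calculation places the saddle point at a 30.8 kcal/mol barrier in electronic energy above the separated molecules at ωB97M-V/def2-TZVP//B3LYP-D3(BJ)/def2-SVP in the gas phase. Concerning that height, the blind forecast of 30.0 kcal/mol for the barrier in electronic energy above the separated molecules at ωB97M-V/def2-TZVP//B3LYP-D3(BJ)/def2-SVP in the gas phase was 0.8 kcal/mol too low, which counts as a hit.

Is one number enough, though? Which kind of energy is meant has to be asked next. Counting zero-point energy brings a 31.6 kcal/mol barrier in electronic energy with zero-point energy above the separated molecules at ωB97M-V/def2-TZVP//B3LYP-D3(BJ)/def2-SVP in the gas phase. The enthalpy of activation is the difference in enthalpy between the saddle point and the starting point, the heat that must be supplied at constant pressure to reach it. Next in line stands a 30.9 kcal/mol barrier in enthalpy above the separated molecules at ωB97M-V/def2-TZVP//B3LYP-D3(BJ)/def2-SVP in the gas phase.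

What happens once free energy is asked for? The harmonic treatment gives a 42.7 kcal/mol barrier in free energy (harmonic, 1 atm) above the separated molecules at ωB97M-V/def2-TZVP//B3LYP-D3(BJ)/def2-SVP in the gas phase. How much hangs on the low modes? Treated after Grimme, they bring a 43.0 kcal/mol barrier in free energy (low modes after Grimme, 1 atm) above the separated molecules at ωB97M-V/def2-TZVP//B3LYP-D3(BJ)/def2-SVP in the gas phase. And which standard state is meant? The two treatments on the molar scale stand at a 40.8 kcal/mol barrier in free energy (harmonic, 1 M) above the separated molecules at ωB97M-V/def2-TZVP//B3LYP-D3(BJ)/def2-SVP in the gas phase and a 41.1 kcal/mol barrier in free energy (low modes after Grimme, 1 M) above the separated molecules at ωB97M-V/def2-TZVP//B3LYP-D3(BJ)/def2-SVP in the gas phase.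

From where does the count start? The two molecules also form a complex at the reactant end of the path, and from that minimum the calculation has a 33.5 kcal/mol barrier in electronic energy above the complex of the two partners at ωB97M-V/def2-TZVP//B3LYP-D3(BJ)/def2-SVP in the gas phase. Its free-energy counterpart is a 35.5 kcal/mol barrier in free energy (low modes after Grimme, 1 M) above the complex of the two partners at ωB97M-V/def2-TZVP//B3LYP-D3(BJ)/def2-SVP in the gas phase. How far apart do the two zeros lie?

Counted from the complex of the two partners the barrier in electronic energy at B3LYP-D3(BJ)/def2-SVP in the gas phase is 4.2 kcal/mol higher than counted from the separated molecules. The depth of the complex is no sharp number here: in a double-zeta basis close partners borrow each other's basis functions, and that lowers both the complex and the transition state by a few kcal/mol against the separated molecules.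

Where does the step lead? The path shows a -7.4 kcal/mol reaction energy in electronic energy between the minima at the two ends of the path at ωB97M-V/def2-TZVP//B3LYP-D3(BJ)/def2-SVP in the gas phase. The same minima also give a 0.0 kcal/mol reaction energy in electronic energy between the minima at the two ends of the path at B3LYP-D3(BJ)/def2-SVP in the gas phase. The separated molecules give a -9.7 kcal/mol reaction energy in electronic energy between the separate, relaxed molecules of the two sides at ωB97M-V/def2-TZVP//B3LYP-D3(BJ)/def2-SVP in the gas phase. The blind forecast of -17.0 kcal/mol for the reaction energy in electronic energy between the separate, relaxed molecules of the two sides at ωB97M-V/def2-TZVP//B3LYP-D3(BJ)/def2-SVP in the gas phase was 7.3 kcal/mol too low.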